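`C1CC1[N+:3](=[CH2:8])[O-:5].CN(C)C(=O)[C:6]#[N:4]`

A cyclopropyl group sits on N3 and a dimethylamide group on C6 in the reaction `C1CC1[N+:3](=[CH2:8])[O-:5].CN(C)C(=O)[C:6]#[N:4]>>CN(C)C(=O)[C:6]1=[N:4][CH2:8][N:3](C2CC2)[O:5]1`. C8 carries two hydrogens and is a methylene end; N4 and O5 carry no group at all.

As drawn, from left to right, this step is a 1,3-dipolar cycloaddition of a nitrone to a cyano group.

What are the two molecules? The nitrone `[CH2:8]=[N+:3]([O-:5])C1CC1` has a double bond between N3 and C8. N3 bears a formal positive charge, and O5, singly bonded to it, bears a formal negative charge. The partner `CN(C)C(=O)[C:6]#[N:4]` has a triple bond between C6 and N4, and C6 is joined to the carbonyl carbon of the dimethylamide group.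

Which bonds change between these atoms? C8-N4 forms, joining the methylene end of the nitrone to the nitrogen of the cyano group. O5-C6 forms, joining the nitrone oxygen to the cyano carbon. C8-N3 drops to a single bond, and N4-C6 drops to a double bond.

What does the product contain? The formal charges on N3 and O5 are gone from it. The product `CN(C)C(=O)[C:6]1=[N:4][CH2:8][N:3](C2CC2)[O:5]1` has a ring of five atoms, in the order O5, C6, N4, C8, N3.

Barriers are told in electronic energy, at B3LYP-D3(BJ)/def2-SVP; the structures are the gas-phase ones throughout, and a solvent model is laid on them in single-point calculations; as its zero a barrier has the separated molecules.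

In the gas phase this step's barrier is 6.3 kcal/mol; in a conductor-like polarizable continuum model of toluene it is 8.3 kcal/mol; the shift with the change of medium is +2.0 kcal/mol.

Taking the 56 counted steps of the class together, the median shift of the barrier is +2.2 kcal/mol; eight of ten lie between +0.9 kcal/mol and +3.3 kcal/mol; this step is one of the counted; it lies within that span.

As for a further step of this class, its barrier in the gas phase plus 2.2 kcal/mol stands for the one in the conductor-like model of toluene; the margin that goes with the estimate is 1.3 kcal/mol, the span's greatest distance from the median; that margin is on the change of medium alone; the margin of this class is larger than half of its median shift (1.3 kcal/mol against 2.2 kcal/mol): in eight of ten counted steps the barrier shifts the same way, by +0.9 kcal/mol at one end and +3.3 kcal/mol at the other.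

On the present step 6.3 kcal/mol plus 2.2 kcal/mol comes out at 8.5 kcal/mol, and the calculation in the conductor-like model of toluene has 8.3 kcal/mol, a distance of 0.2 kcal/mol, inside the margin; had nothing been added, 2.0 kcal/mol would lie between the two.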